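The question is which bonds of this adduct change between which atoms, and how the shift of the step's computed barrier stands within its class. The reaction as drawn is `CO[C:3]1=[C:7](C)[C@@:8]2(F)[C:2](=O)[O:5][C@@H:4]1[CH:10]=[CH:11]2>>O=[C:2]=[O:5].CO[c:3]1[cH:4][cH:10][cH:11][c:8](F)[c:7]1C`. The step drawn here, read from left to right, is a retro-Diels-Alder loss of carbon dioxide from the bicyclic adduct of a 2-pyrone and an alkyne. C8 carries the fluorine and is bonded to C7, to C11 and to the carbonyl carbon C2. C4 carries one hydrogen and is bonded to the oxygen O5, to C3 and to C10. C7, next to C8, bears a methyl group, and C3, next to C4, bears a methoxy group. C2 and O5 form a two-atom bridge between C8 and C4, with a carbonyl oxygen on C2. C8-C2 breaks and C4-O5 breaks. C2 and O5 leave with that carbonyl oxygen as carbon dioxide, `O=[C:2]=[O:5]`, in which O5-C2 rises to a double bond. C3, C4, C10, C11, C8 and C7 are the six ring atoms of the benzene ring of `CO[c:3]1[cH:4][cH:10][cH:11][c:8](F)[c:7]1C`. C8-C7, C8-C11, C10-C4 and C4-C3 gain double-bond character, and the drawn double bonds C7-C3 and C11-C10 become bonds of that benzene ring. No structure was relaxed in a solvent model: each such model acts on the gas-phase geometries as they are; all barriers rest on electronic energies from B3LYP-D3(BJ)/def2-SVP; a barrier is counted from the reactant at its lowest located minimum. For this step a barrier of 13.7 kcal/mol in the gas phase stands beside one of 11.8 kcal/mol in a conductor-like polarizable continuum model of acetonitrile; that makes a shift of -1.9 kcal/mol. Across the 367 steps counted in this class, the shifts centre on a median of -1.0 kcal/mol, with eight of ten inside -1.8 kcal/mol to -0.2 kcal/mol; this step is one of the counted; it lies below that span. As for a further step of this class, take 1.0 kcal/mol off the value in the gas phase, and the result estimates that step's barrier in the conductor-like model of acetonitrile; the margin on that is 0.8 kcal/mol, the farthest that the span runs from its median; no error of a continuum model is in that margin, only the spread of the shift; at 0.8 kcal/mol the margin is over half of the median's 1.0 kcal/mol: the rule says which way the barrier shifts rather than how far. This step's barrier by the rule is 13.7 kcal/mol less 1.0 kcal/mol, which is 12.7 kcal/mol; in the conductor-like model of acetonitrile the calculation finds 11.8 kcal/mol, a distance of 0.9 kcal/mol, outside the margin; with nothing taken off the gap would be 1.9 kcal/mol.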